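In `CN(C)[CH2:9][CH2:6][Se@@:4](C)=[O:5]>>CN(C)[CH:9]=[CH2:6].C[Se:4][OH:5]`, C9 carries a dimethylamino group and two hydrogens, H9 among them. Its neighbour C6 carries two hydrogens and is bonded to Se4, which also holds a methyl group and O5.

As drawn, from left to right, this step is a selenoxide syn elimination.

What are the molecules on each side? On the left stands one molecule, the selenoxide `CN(C)[CH2:9][CH2:6][Se@@:4](C)=[O:5]`. On the right stand two: the enamine `[CH2:6]=[CH:9]N(C)C`, with the dimethylamino group on C9 and a methylene end at C6, and methaneselenenic acid `C[Se:4][OH:5]`, in which Se4 is bonded to a methyl group and to O5, and O5 to H9.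

Which bonds are new, and which are gone? H9 passes from C9 to O5: H9-O5 forms and H9-C9 breaks. C6-Se4 breaks as well, and C9-C6 rises to a double bond. The selenium-oxygen bond is drawn double on the left and single on the right.

All energies are electronic energies in the gas phase; by reaction energy is meant the difference between the separate, relaxed molecules of the two sides; one set of geometries, optimised at B3LYP-D3(BJ)/def2-SVP, serves both levels. This step's reaction energy is -3.9 kcal/mol at M06-2X/def2-TZVP and -2.6 kcal/mol at ωB97M-V/def2-TZVP, a shift of +1.3 kcal/mol. In this class, with 99 steps counted, the same change of level shifts the reaction energy by +1.0 kcal/mol in the median, by +0.6 kcal/mol to +1.4 kcal/mol in eight of ten; this step is among those counted and lies inside that span. On a further step of the class, the estimate of the reaction energy at ωB97M-V/def2-TZVP is the value at M06-2X/def2-TZVP plus 1.0 kcal/mol, allowing 0.4 kcal/mol (how far that span reaches from its median); that margin is on the change of level alone. Applied to this step, the rule turns -3.9 kcal/mol into -2.9 kcal/mol (plus 1.0 kcal/mol); at ωB97M-V/def2-TZVP the calculation gives -2.6 kcal/mol, 0.3 kcal/mol away, inside the margin.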